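Put two drawings next to each other on your page, `C/[N:1]=[CH:6]\[C:10](N)=[C:5](/C)O>>C[N:1]1[CH:6]=[C:10](N)[C@@:5]1(C)O` and `O[C@H:12]1[C@H]2C[O:2][C@H:9]21>>O[CH2:12][C@H]1C[O+:2]=[C-:9]1`; the former is the first reaction and the latter is the second reaction from here to the end.

Begin with the first reaction and read its reactant, `C/[N:1]=[CH:6]\[C:10](N)=[C:5](/C)O`, atom by atom. You have an open chain of four named atoms. N1 is an imine nitrogen that carries a methyl group and is doubly bonded to C6, a carbon with one hydrogen. C6 is joined by a single bond to C10, which bears an amino group. C10 is doubly bonded to C5, and C5 carries a methyl group and a hydroxyl group. Two double bonds stand with one single bond between them, nitrogen at one end of the chain and carbon at the other. Count the bonds to hydrogen while you are here: three on each methyl group, one on C6, two on the amino group and one on the hydroxyl group, ten altogether. What happens when the two ends of the chain meet? C5-N1 forms, and the chain becomes a ring of four atoms. C6-N1 drops to a single bond, C10-C6 rises to a double bond, and C5-C10 drops to a single bond. One bond forms and none breaks. At the saddle point the reacting atoms form a ring of four atoms. In the product, `C[N:1]1[CH:6]=[C:10](N)[C@@:5]1(C)O`, N1 has three single bonds: to its methyl group, to C6 and to C5. C5 now has four different neighbours, namely N1, C10, the methyl group and the hydroxyl group, and it is drawn as a stereocentre, which was absent at the start. Every hydrogen keeps the atom it began on.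

Each barrier is counted from the minimum at the reactant end of the path; all stand at ωB97M-V/def2-TZVP on geometries from B3LYP-D3(BJ)/def2-SVP in the gas phase. Temperature 298.15 K; zero-point and thermal terms from a frequency calculation at B3LYP-D3(BJ)/def2-SVP. For the first reaction, in kcal/mol: 50.9 in electronic energy, 49.5 with zero-point energy, 49.2 as an enthalpy, 50.1 as a free energy (harmonic, 1 atm), 50.0 as a free energy (low modes after Grimme, 1 M).

Now turn to the second reaction, whose reactant is `O[C@H:12]1[C@H]2C[O:2][C@H:9]21`. It is a bicycle: a ring of three carbons shares one edge with a ring of four atoms that contains an oxygen. C9 belongs to both rings. It is bonded to the ring oxygen O2, to C12, to the other carbon of the shared edge, and to the hydrogen H9. C12 belongs to the carbon ring alone and carries a hydroxyl group and one hydrogen of its own. Count the bonds to hydrogen here too: one on the hydroxyl group, one on C12, one on the unlabelled carbon of the shared edge, two on the methylene group next to O2, and the one from C9 to H9, six altogether. Which atoms of the bicycle change partners? C12-C9 breaks, and the carbon ring opens. C9-H9 breaks and C12-H9 forms, which takes the hydrogen from one carbon to its former neighbour. O2-C9 rises to a double bond. Two bonds break and one forms. At the saddle point three of the four named atoms form a ring, and one bond that changes lies outside it. In the product, `O[CH2:12][C@H]1C[O+:2]=[C-:9]1`, the ring with the oxygen is still there. C12 has become the carbon of a hydroxymethyl group attached to the ring. C9 has no hydrogen left and is drawn with a formal negative charge, O2 with a formal positive one.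

The second reaction's barrier in kcal/mol: electronic energy 55.7; with zero-point energy 52.2; enthalpy 52.3; free energy (harmonic, 1 atm) 52.2; free energy (low modes after Grimme, 1 M) 52.2. A move of the standard state from 1 atm to 1 M changes neither free-energy barrier: one species goes in and one saddle point comes out in each reaction. The low modes' treatment after Grimme moves the first reaction's barrier by -0.1 and the second's by 0.0 kcal/mol in the last step, apart from the standard state.

Set the two drawings against each other, and in the second reaction a hydrogen is among the atoms whose bonds form or break, in the first reaction none is; both start from one molecule and end as one. You can read other contrasts off the drawings as well. The first reaction closes a ring from an open chain, and the second reaction opens one ring of a bicycle. The first reaction has a nitrogen at its new bond and a second nitrogen in the amino group; the second reaction has none, and its heteroatoms are two oxygens. The first reaction's product is drawn without formal charges, the second reaction's with a pair of them. Alike are the four-membered ring in each product and a hydroxyl group whose own bonds stay untouched in each.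

With a ring closure on one side and a hydrogen shift on the other, the second reaction's barrier is the higher in both: by 4.8 kcal/mol in electronic energy and by 2.2 kcal/mol in free energy (low modes after Grimme, 1 M), a gap narrower by 2.6 kcal/mol. Place the closing chain among its relatives: among the 2,894 reactions from one molecule with no hydrogen among the atoms whose bonds form or break, whose changing bonds close a ring of four, the zero-point step has a median of -1.9 and its first and last tenth at -3.3 and -0.8 kcal/mol: the first reaction's, -1.4 kcal/mol, lies between these two tenths. Likewise for the shifting hydrogen, the second reaction's zero-point step, -3.5 kcal/mol, lies between the first and the last tenth of the 830 reactions from one molecule, where a hydrogen goes from carbon to carbon: median -3.7, first and last tenth -5.2 and -2.7 kcal/mol. Back to your pair, where zero-point energy shifts the second reaction's barrier by -3.5 and the first reaction's by -1.4 kcal/mol; 2.1 kcal/mol lies between the two steps, and the lower one is the second reaction's. Count the bonds to hydrogen off the two reactants once again: above 2,500 cm-1 the first reaction has ten modes in the reactant and ten at the saddle point, the second six and five; in both the first count equals the number of bonds to hydrogen atoms. C9-H9 breaks in the bicycle, and of the two zero-point steps the modes above 2,500 cm-1 give +0.3 in the first reaction and -4.6 kcal/mol in the second, 4.9 kcal/mol apart, the lower in the second reaction; all other modes together give -1.7 in the first and +1.1 kcal/mol in the second. The zero-point step is the lower where a hydrogen is among the atoms whose bonds form or break, as in 79 of 100 pairs of this kind. In the second reaction the bond to hydrogen that is being broken has lost its stiff stretch at the saddle point: that motion has become the way over the barrier; half a quantum of a stretch near 3,000 cm-1, some 4 kcal/mol, is no longer there to be paid.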